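What does it cost one molecule of the pyridone to take a hydrogen from the substrate and hand another one back? The step as drawn is `O=C1CC(C)(C)[C@@](C1)(C)c1ccc(cc1)C(OCC[C@@](C)(O)C[C@@](OC)([O-:8])[NH+:10]1CCCC1)=O.[nH:4]1cccc[c:6]1=[O:1]>>C(OCC[C@@](C[C@@]([N:10]1CCCC1)(OC)[OH:8])(C)O)(=O)c1ccc(cc1)[C@@]1(C)CC(=O)CC1(C)C.c1[n:4][c:6]([OH:1])ccc1`.

In kind, the step is a proton relay via 2-pyridone which converts a zwitterionic tetrahedral adduct into the neutral form.

Which bonds have to change? Two bonds break, N10-H10 in the substrate and N4-H4 in the pyridone. Two bonds form, O8-H4 and H10-O1.

What sits at the reacting atoms? In the substrate one carbon carries O8, with its formal negative charge, and N10, with its formal positive charge, along with a methoxy group and a long chain. N10 belongs to a five-membered ring. In the pyridone, N4 and O1 are both attached to C6: N4 is a ring atom, and O1 is the carbonyl oxygen outside the ring.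

Where do the two moving hydrogens stand? Each of them is bonded to a nitrogen, with N10-H10 measuring 1.05 Å at the reactant end and an N4-H4 distance of 1.04 Å at the path's start. Between O8 and N4, and between N10 and O1, which atom holds its hydrogen closer at the saddle point? The computed structure shows lengths of 1.12 Å for O8-H4 and 1.39 Å for H10-O1 and 1.14 Å for N10-H10 and 1.39 Å for N4-H4 in the transition state.

For a measure of each bond, GFN2-xTB provided the bond orders, of Wiberg's kind. How far has each bond changed in that structure? H4 stands between O8 and N4, with an O8-H4 bond order of 0.56 at the transition state and an N4-H4 bond order of 0.31. H10 stands between N10 and O1, with an N10-H10 bond order of 0.62 and an H10-O1 bond order of 0.27. And the carbon-oxygen bond of the pyridone, double as drawn on the left and single as drawn on the right? The same structure has an O1-C6 bond order of 1.33.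

What, then, does the step cost? For the energies, barriers start from the minimum on the reactant side, as gas-phase free energy (low modes after Grimme, 298 K, 1 atm), if nothing else is said; in that minimum the molecules lie together as one complex. The origin of energies and coordinates is the neural network potential OrbMol v2. The computation finds a barrier that comes to 2.6 kcal/mol. One initial conformer lies behind the barrier.

Where do the products lie? For them this step has a reaction energy of 0.9 kcal/mol from start to end of the path, with the products together as one complex. The potential was built to copy ωB97M-V with def2-TZVPD. The energy of the saddle point was lowered by three tenths of a kcal/mol, a shift fitted to DFT on similar steps.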